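Two bonds have to be made in `C[C:4]1=[CH:5]C[CH:7]=[CH:1]1.c1coc([CH:9]=[O:6])n1>>C[C:4]1=[CH:1][C@H:7]2C[C@@H:5]1[C@@H:9](c1ncco1)[O:6]2`: C5-C9 forms from the ring carbon C5 to the aldehyde carbon C9, and C7-O6 forms from the ring carbon C7 to the aldehyde oxygen O6. No bond is broken outright. C5-C4 drops to a single bond, C1-C7 drops to a single bond, and C9-O6 drops to a single bond, and C4-C1 rises to a double bond. C4 carries the methyl group, C9 carries the oxazole ring, and the ring methylene joins C5 to C7. In the product, C5 and C7 are linked by three bridges: the ring methylene, the path through C4 and C1, and the path through C9 and O6.

As drawn, from left to right, this step is a hetero-Diels-Alder reaction of a diene with a heterodienophile.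

At the saddle point the reacting atoms form a ring of six atoms, and its shape is endo. That saddle point and the minima on both sides were optimised at B3LYP-D3(BJ)/def2-SVP; every other level here is a single point on those structures. Any barrier quoted for this step belongs to a named level. How high is the barrier at each level, and how far do the levels differ for this one saddle point?

The level is B3LYP-D3(BJ)/def2-SVP in the gas phase, the energies are given in electronic energy and a barrier is counted from the separated molecules, unless something else is named. The three single points come one level after another. For the first of them, going from B3LYP-D3(BJ)/def2-SVP to B3LYP/6-31G(d)//B3LYP-D3(BJ)/def2-SVP, in electronic energy in the gas phase, raises the barrier, counted from the separated molecules, by 8.1 kcal/mol. For the second, going from B3LYP-D3(BJ)/def2-SVP to M06-2X/def2-TZVP//B3LYP-D3(BJ)/def2-SVP, in electronic energy in the gas phase, raises the barrier, counted from the separated molecules, by 3.1 kcal/mol. For the third, going from B3LYP-D3(BJ)/def2-SVP to ωB97X-D/def2-SVP//B3LYP-D3(BJ)/def2-SVP, in electronic energy in the gas phase, raises the barrier, counted from the separated molecules, by 1.7 kcal/mol.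

Now the barriers themselves, in that sequence of levels. One set of structures, the saddle point and the minima on both sides as optimised at B3LYP-D3(BJ)/def2-SVP, gives a barrier in electronic energy above the separated molecules in the gas phase of 12.0 kcal/mol at B3LYP-D3(BJ)/def2-SVP, 20.1 kcal/mol at B3LYP/6-31G(d), 15.1 kcal/mol at M06-2X/def2-TZVP and 13.7 kcal/mol at ωB97X-D/def2-SVP.

The remaining question concerns the two ends of the step: how far apart do the separated reactants and the product lie at each level? Between the two sides, the calculation finds a -10.8 kcal/mol reaction energy in electronic energy between the separate, relaxed molecules of the two sides at B3LYP-D3(BJ)/def2-SVP in the gas phase. The single points, in the sequence used above, come to a -3.3 kcal/mol reaction energy in electronic energy between the separate, relaxed molecules of the two sides at B3LYP/6-31G(d)//B3LYP-D3(BJ)/def2-SVP in the gas phase, a -13.2 kcal/mol reaction energy in electronic energy between the separate, relaxed molecules of the two sides at M06-2X/def2-TZVP//B3LYP-D3(BJ)/def2-SVP in the gas phase and a -16.5 kcal/mol reaction energy in electronic energy between the separate, relaxed molecules of the two sides at ωB97X-D/def2-SVP//B3LYP-D3(BJ)/def2-SVP in the gas phase.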